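Reactant end of the path, no bond changed yet: `CCC[C:3](=[CH2:7])[CH2:9][S@@:5](C)=[O:2]`. Product end: `CCC[C:3]([CH2:7][O:2][S:5]C)=[CH2:9]`. The step drawn here, read from left to right, is a [2,3]-sigmatropic rearrangement of an allylic sulfoxide or selenoxide (the Mislow-Evans type).

Note to self, start with what sits where in the reactant. It is an allylic sulfoxide. The sulfur, S5, carries three groups as drawn: a methyl group, the oxygen O2 through a double bond, and the methylene carbon C9. It is also drawn as a stereocentre. C9 links S5 to C3, the middle carbon of the allyl unit. C3 has a single bond to C9, a double bond to the terminal methylene carbon C7, and a bond to an unbranched propyl chain. So C7 and C9 each carry two hydrogens and no substituent, the propyl chain stands on C3, and the methyl group stands on S5. Neither molecule as drawn contains a ring.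

Now the bookkeeping, read from left to right. One bond forms and one breaks. C7-O2 forms, joining the oxygen to the other end of the allyl unit. C9-S5 breaks, which takes the sulfur off the carbon that held it in the reactant. Three further bonds change order. C3-C9 rises to a double bond. C7-C3 drops to a single bond. S5-O2 drops to a single bond. All five changes belong to the same step, and five atoms carry them: C7, C3, C9, S5 and O2. At the saddle point these reacting atoms form a ring of five atoms.

Check on the product side: reactant and product are isomers, so no atom arrives or leaves. The oxygen now has two neighbours, C7 and S5, which makes the product a sulfenate ester. S5 has two neighbours as well, O2 and the methyl carbon, and the product carries no stereo mark there. C7 has become a methylene carbon bearing oxygen, and C9 has become the terminal alkene carbon. The propyl chain stays on C3 and the methyl group stays on S5 throughout.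

Energies are electronic, at B3LYP-D3(BJ)/def2-SVP in the gas phase, counted from the minimum at the reactant end of the path; how far a bond has come means the share made of its change in Wiberg bond order between the path's two ends. 13.4 kcal/mol up to the saddle point, -10.1 kcal/mol from end to end of the path. The saddle point has C7-O2 at 2.11 Å (bond order 0.34) and C9-S5 at 2.50 Å (bond order 0.35). 47%: so far, on the mean, the two forming and breaking bonds have come at the saddle point; over 96 steps of the class, computed alike, the median is 45%, and the middle eight tenths run from 39% to 49%: this step lies inside that span. These steps split at their median reaction energy, -10.2 kcal/mol: the more downhill half has its saddle points at a median of 43%, the other half at 47%: in this class the bonds have come less far at the saddle points of the more downhill steps; this step is of the less downhill half. Three classes, computed alike and ordered by their median reaction energies, each with that median and, behind it, the median of how far the bonds have come at its saddle points: a 1,3-dipolar cycloaddition of an azomethine imine to an alkene, 126 steps: -37.4 kcal/mol, 31%; this step's class, 96 steps: -10.2 kcal/mol, 45%; a [2+2] cycloreversion of a 4-alkylidene beta-lactone to two ketenes, 53 steps: +24.5 kcal/mol, 57%. Eight of ten or more of the steps of this step's class keep within 6 points of its median; allow for as much on a next step of the class; less far the more downhill that next step is. A basis as small as def2-SVP describes oxidised sulfur poorly. With the geometries unchanged, a better level, ωB97M-V/def2-TZVP, gives this step a barrier of 27.5 kcal/mol and a reaction energy of +1.4 kcal/mol. At ωB97M-V/def2-TZVP the median reaction energy for this step's class would be about -1 kcal/mol in place of -10.2 kcal/mol. In solution an allylic sulfoxide is as a rule more stable than its sulfenate, so that rearrangement usually runs slightly uphill.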